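`N#C[C@H:9]1[C:2](=O)[CH:5]=[C:1]1F`

Which bonds have to be made and broken? One bond has to be broken, C2-C9, in `N#C[C@H:9]1[C:2](=O)[CH:5]=[C:1]1F>>N#C/[CH:9]=[C:1](\F)[CH:5]=[C:2]=O`, and every bond of the product joins atoms already joined in the reactant. As drawn, from left to right, this step is an electrocyclic ring opening of a cyclobutenone to a vinylketene.

What is the reactant? It is a four-membered ring of C9, C2, C5 and C1. C2 is the carbonyl carbon. C5 bears a hydrogen and a double bond to C1, and C1 bears fluorine. C9, a stereocentre, bears a hydrogen and the cyano group.

What becomes of the other ring bonds? C1-C9 rises to a double bond, C5-C1 drops to a single bond, and C2-C5 rises to a double bond.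

What is new in the product? It is an open chain. At one end, C2 bears two double bonds, to oxygen and to C5.

The two barriers told here count from the reactant at its lowest located minimum; in this class one molecule passes through the saddle point; all at B3LYP-D3(BJ)/def2-SVP in the gas phase, the geometries and harmonic frequencies too. To the electronic barrier is added the change in zero-point energy, the energy that a molecule's vibrations keep even at absolute zero. With zero-point energy the barrier of this step reads 13.2 kcal/mol, in electronic energy 14.6 kcal/mol: they differ by the correction, -1.4 kcal/mol. 649 steps counted for the class: a median correction of -1.7 kcal/mol, four in five between -1.9 kcal/mol and -1.5 kcal/mol; this step's correction lies over that range. With only the electronic barrier of a further step in hand: take off 1.7 kcal/mol, keep 0.2 kcal/mol as margin; at least four of five counted steps lay inside. For this step the median correction gives 12.9 kcal/mol, the computed barrier 13.2 kcal/mol: a gap of 0.3 kcal/mol, outside the margin.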